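The groups at the reacting atoms can be read straight off the drawing: `COC(=O)[c:2]1c(=O)o[cH:5][cH:8][cH:7]1.CO[CH:3]=[CH2:1]>>COC(=O)[C@@:2]12C(=O)O[C@@H:5]([CH:8]=[CH:7]1)[CH2:1][C@H:3]2OC`. As drawn, from left to right, this step is a Diels-Alder reaction of a 2-pyrone with an alkene.

The pyrone `COC(=O)[c:2]1[cH:7][cH:8][cH:5]oc1=O` is a six-membered ring of five carbons and one oxygen, with a carbonyl group on the carbon next to that ring oxygen. C2 is bonded to this ring carbonyl carbon, carries a methyl ester group and has no hydrogen. C5 is bonded to the ring oxygen and carries one hydrogen. Between these two atoms lie C7, bonded to C2, and C8, bonded to C5, each with one hydrogen. The alkene `[CH2:1]=[CH:3]OC` is a methyl vinyl ether: C3 carries the methoxy group and one hydrogen, and C1 is a methylene end with two hydrogens.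

The right side holds one molecule, `COC(=O)[C@@:2]12[CH:7]=[CH:8][C@@H:5]([CH2:1][C@H:3]1OC)OC2=O`, a bridged lactone. C2-C3 is a new bond, between the ester-bearing carbon and the methoxy-bearing carbon. C5-C1 is the other new bond, between the carbon that holds the ring oxygen and the methylene end. C3-C1 drops to a single bond, C2-C7 and C8-C5 each drop to a single bond, and C7-C8 rises to a double bond. C2 has four carbon neighbours: the ester carbon, the ring carbonyl carbon, C7 and C3. C2 and C5 are the bridgeheads, linked by three bridges of two atoms each: C7 and C8, C3 and C1, and the carbonyl carbon with the ring oxygen. The product is drawn with a defined configuration at C2, C3 and C5.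

All energies are electronic energies in the gas phase; reaction energies are differences between the separate, relaxed molecules of the two sides; only the level of the energy changes: the geometries are those of B3LYP-D3(BJ)/def2-SVP. For this step the calculation gives a reaction energy of -22.5 kcal/mol at B3LYP-D3(BJ)/def2-SVP and of -15.2 kcal/mol at B3LYP-D3(BJ)/def2-TZVP, a shift of +7.3 kcal/mol. Among the 317 steps counted for this class, shifts run from +6.2 kcal/mol to +8.4 kcal/mol in eight cases of ten, with a median of +7.0 kcal/mol; this step is among those counted and lies inside that span. On a further step of the class, the class's rule gives its reaction energy at B3LYP-D3(BJ)/def2-TZVP as the one at B3LYP-D3(BJ)/def2-SVP plus 7.0 kcal/mol, usually to within 1.4 kcal/mol, that span's farthest reach from its median; the margin is on the shift between the two levels alone, not on how accurate either level is. Applied to this step, the rule turns -22.5 kcal/mol into -15.5 kcal/mol (plus 7.0 kcal/mol); the calculation at B3LYP-D3(BJ)/def2-TZVP has -15.2 kcal/mol; 0.3 kcal/mol apart, inside the margin.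

How often such an estimate holds was counted on some computed cases of the class; for further cases it may hold less often.

B3LYP-D3(BJ)/def2-TZVP puts this step's reaction energy too high: on the same geometries ωB97M-V/def2-TZVP gives -27.9 kcal/mol.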